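The reaction as drawn is `C[C@@H](C[S@+:6](c1ccc(/N=C/c2c([O-])ccc3ccccc23)cc1)[O-:9])c1ccccc1.[CH3:5][Br:2]>>C[C@@H](C[S@+:6](c1ccc(/N=C/c2c([O-])ccc3ccccc23)cc1)[O:9][CH3:5])c1ccccc1.[Br-:2]`. On the left, O9 carries a formal negative charge and is bonded to S6, which carries a formal positive charge. S6 also bears a methylene carbon and a benzene ring with an imine nitrogen para to it. A second formal negative charge sits on an unlabelled oxygen of the naphthalene ring. In the other reactant, C5 is a methyl carbon, with three hydrogens and Br2 on it.

In kind, the step is a displacement of halide from an alkyl halide by an anion.

Which bonds have to change? O9-C5 forms and C5-Br2 breaks. On the right, O9 bears the methyl group and has lost its formal charge, S6 keeps its formal positive charge, and Br2 stands alone as bromide.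

How long is each of the two bonds where it is whole? The computation gives C5-Br2 of length 1.95 Å in the path's first minimum and an O9-C5 distance of 1.46 Å in the path's last minimum.

And at the transition state? The optimised structure shows lengths of 1.84 Å for O9-C5 and 2.58 Å for C5-Br2 in the transition structure, and the three reacting atoms line up with O9-C5-Br2 at 176° in the transition state.

How far has each bond changed in that structure? For this question, the charges and the Wiberg bond orders are those of GFN2-xTB. The computed values are a bond order of 0.45 for O9-C5 in the transition structure and a bond order of 0.44 for C5-Br2.

What of S6-O9, the bond next to the forming one? The calculation assigns it a bond order of 1.46 for S6-O9.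

Which partner gives electrons? The substrate has given up charge at the transition state, and the bromomethane has taken up charge at the transition state.

How high is the step? Numbers mean gas-phase electronic energy, measured from the two partners' complex, if nothing else is said. Energies and geometries come from a neural network potential, OrbMol v2. In the calculation, this step has a barrier of 27.3 kcal/mol. The path was traced from a single initial conformer. The potential was trained to match ωB97M-V in def2-TZVPD.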